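Look at this step with me: `C1CC([C:5](=[CH2:8])[CH2:2][N:7]=[N+:3]=[N-:4])C1>>C1CC([C:5]([CH2:8][N:4]=[N+:3]=[N-:7])=[CH2:2])C1`. You have to make N4-C8 and break N7-C2. What else changes in the drawing? C2-C5 rises to a double bond and C5-C8 drops to a single bond. In the reactant the azide chain hangs on C2 through N7. In the product it hangs on C8 through N4, the other end of the same chain, and N3 stands in the middle on both sides. C5 carries a four-membered carbon ring on both sides, and none of its bonds is among those you just named.

As drawn, from left to right, this step is a [3,3]-sigmatropic shift of an allylic azide (Winstein rearrangement). The molecules on the two sides of this step are the same, though atoms have changed places: the step is degenerate.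

Where does the geometry come from? The saddle point and the minima on both sides were optimised at B3LYP-D3(BJ)/def2-SVP, and every other level you meet today is a single point on those structures. Two questions stand open. How high is the barrier at the geometry's own level? And how far does that number differ from one level to the next?

Before any energy, one convention: unless the sentence names something else, read every energy as electronic energy at B3LYP-D3(BJ)/def2-SVP in the gas phase and every barrier as measured from the reactant at its lowest located minimum.

Start at the geometry's own level. The calculation gives a 25.8 kcal/mol barrier at B3LYP-D3(BJ)/def2-SVP in the gas phase, in electronic energy, above the reactant at its lowest located minimum. Beside it stands a 0.0 kcal/mol reaction energy at B3LYP-D3(BJ)/def2-SVP in the gas phase, in electronic energy, between the reactant and the product, each at its lowest located minimum.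

Now keep the functional and change the basis set alone. What do you get at B3LYP-D3(BJ)/6-31G(d)? Here you find a 22.5 kcal/mol barrier at B3LYP-D3(BJ)/6-31G(d)//B3LYP-D3(BJ)/def2-SVP in the gas phase, in electronic energy, above the reactant at its lowest located minimum. With it comes a 0.0 kcal/mol reaction energy at B3LYP-D3(BJ)/6-31G(d)//B3LYP-D3(BJ)/def2-SVP in the gas phase, in electronic energy, between the reactant and the product, each at its lowest located minimum. From B3LYP-D3(BJ)/def2-SVP to B3LYP-D3(BJ)/6-31G(d)//B3LYP-D3(BJ)/def2-SVP the barrier, counted from the reactant at its lowest located minimum, falls by 3.3 kcal/mol; both barriers are in electronic energy in the gas phase.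

Next, change two things at once, since M06-2X/6-311+G(d,p) has another functional and another basis set. On the same geometries you now get a 28.4 kcal/mol barrier at M06-2X/6-311+G(d,p)//B3LYP-D3(BJ)/def2-SVP in the gas phase, in electronic energy, above the reactant at its lowest located minimum. Next to that you can write a 0.0 kcal/mol reaction energy at M06-2X/6-311+G(d,p)//B3LYP-D3(BJ)/def2-SVP in the gas phase, in electronic energy, between the reactant and the product, each at its lowest located minimum. From B3LYP-D3(BJ)/def2-SVP to M06-2X/6-311+G(d,p)//B3LYP-D3(BJ)/def2-SVP the barrier, counted from the reactant at its lowest located minimum, rises by 2.6 kcal/mol; both barriers are in electronic energy in the gas phase.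

One level remains, ωB97X-D/def2-SVP, which has the basis set of the geometry's own level and another functional. What does it say? Your notes now take a 31.7 kcal/mol barrier at ωB97X-D/def2-SVP//B3LYP-D3(BJ)/def2-SVP in the gas phase, in electronic energy, above the reactant at its lowest located minimum. The reaction column gets a 0.0 kcal/mol reaction energy at ωB97X-D/def2-SVP//B3LYP-D3(BJ)/def2-SVP in the gas phase, in electronic energy, between the reactant and the product, each at its lowest located minimum. From B3LYP-D3(BJ)/def2-SVP to ωB97X-D/def2-SVP//B3LYP-D3(BJ)/def2-SVP the barrier, counted from the reactant at its lowest located minimum, rises by 5.9 kcal/mol; both barriers are in electronic energy in the gas phase.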